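Let us begin with what is drawn on the board: `O=C(c1cc(=O)c2cc(Cl)c(C(F)(F)F)cc2[nH]1)N1CCC(NC(=O)[CH:4]=[CH2:2])CC1.C1CCC([C:7]#[N+:6][O-:5])CC1>>O=C(c1cc(=O)c2cc(Cl)c(C(F)(F)F)cc2[nH]1)N1CCC(NC(=O)[C@@H:4]2[CH2:2][C:7](C3CCCCC3)=[N:6][O:5]2)CC1`. Read left to right, the step is a cycloaddition of a nitrile oxide to a terminal alkene. On the left, the terminal alkene of the substrate, C4 and C2, stands on an amide carbonyl. The far end of the substrate, with its chloro and trifluoromethyl groups, is the same on both sides. In the cyclohexyl nitrile oxide, the cyclohexyl ring sits on C7, and C7 is joined to N6, which carries O5. On the right, the new bond C2-C7 forms, and the new bond C4-O5 forms. The product carries a new five-membered ring that holds one oxygen and one nitrogen.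

Before any number, we ask what somebody holding only these drawings would say. The forecaster was given the drawings, the bonds that change, the method and the questions, but no number. The forecaster reasoned that both new bonds form in one step, though at unequal rates. It reasoned that carbon-carbon bond formation should run in front of carbon-oxygen bond formation. So the forecaster expected a shorter C2-C7 distance at the saddle point and a noticeably longer C4-O5 distance. The forecaster thought that the substitution at C4 and the polarisation from the amide carbonyl should widen that gap slightly.

On the energy, the forecaster argued that the nitrile oxide must bend at C7 and at N6, and that this bending should be the main cost. The forecaster expected the amide to bring the barrier modestly below that of a simple alkene. It reasoned that an electronic energy counted from the separated molecules should carry no entropy penalty. It thought that attraction between the two molecules should offset part of the bending cost.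

Now we put the calculation on the board. A neural network potential named OrbMol v2 supplied the structures and energies. The potential imitates ωB97M-V with def2-TZVPD. A small network taught on related steps at the potential's target DFT level corrected geometries and energies alike. Gas-phase electronic energy is meant, measured from the separated molecules.

How high is the barrier? We write down a barrier of 3.2 kcal/mol. The blind forecast of 9.0 kcal/mol for the barrier came out 5.8 kcal/mol too high. Between the two sides of the reaction stands a reaction energy of -55.0 kcal/mol, between the separate, relaxed molecules of the two sides. A single initial conformer lies behind the barrier.

Next we look at the transition state itself. GFN2-xTB supplied the Wiberg bond orders and the charges. On the side of the cyclohexyl nitrile oxide, we read a C7-N6 bond order of 2.12 at the saddle and an N6-O5 bond order of 1.32. The two alkene carbons of the substrate show a C2-C4 bond order of 1.65.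

We turn to the new bond between the two carbons. On the right of the board we have C2-C7 at 1.51 Å at the path's product end. The saddle point carries a C2-C7 bond order of 0.28 in the transition state and a C2-C7 distance of 2.16 Å at the saddle. The forecast of 2.21 Å for C2-C7 ended up 0.05 Å too long.

That leaves the new bond to oxygen. The right of the board shows a C4-O5 length of 1.44 Å at the path's product end. At the transition state we find a C4-O5 bond order of 0.18 at the saddle and a C4-O5 distance of 2.25 Å in the transition state. The forecast of 2.45 Å for C4-O5 ended up 0.20 Å too long. The drawing leaves out a hydrogen bond from a hydrogen on nitrogen of the substrate to O5, present at the start and at the saddle point.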